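`CN=[C:7]=[N:10]C(C)C.C[C:1](=[O:4])[OH:3]`

What does exchanging the isopropyl group on N10 for a 2-pyridyl group do to the addition of acetic acid across the N10-C7 bond?

The single change is the group on N10: one molecule is `CN=[C:7]=[N:10]C(C)C`, the other `C[N:6]=[C:7]=[N:10]c1ccccn1`. The isopropyl group joins N10 through a carbon bearing two methyl groups; the 2-pyridyl group joins it through the carbon beside the nitrogen of a six-membered ring. The methyl group on the other nitrogen and the acid are the same in both. The reaction, drawn for the isopropyl member, is `CN=[C:7]=[N:10]C(C)C.C[C:1](=[O:4])[OH:3]>>C/N=[C:7](/[NH:10]C(C)C)[O:4][C:1](C)=[O:3]`. Two bonds form, N10-H3 and C7-O4, and one breaks, O3-H3, all in the same step. As drawn, N10-C7 drops to a single bond, C1-O3 rises to a double bond and O4-C1 drops to a single bond. The changed group sits directly on N10, an atom that gains a bond.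

How high is the barrier in each member? How far has each bond come at the transition state, what charge sits on C7, and where does the step end?

What follows is electronic energy at ωB97M-V/def2-TZVP on geometries from B3LYP-D3(BJ)/def2-SVP in the gas phase, with each barrier counted from the separated molecules, wherever nothing else is named. From the isopropyl member to the 2-pyridyl member the barrier in electronic energy above the separated molecules at ωB97M-V/def2-TZVP//B3LYP-D3(BJ)/def2-SVP in the gas phase goes up by 1.4 kcal/mol, from 6.8 kcal/mol to 8.2 kcal/mol.

Bond orders are Wiberg bond orders in the IAO basis and charges are IAO charges, at B3LYP-D3(BJ)/def2-SVP. The changed group stands on N10. The bond to ask about next is N10-H3, and with it O3-H3, the bond that gives up the same H3. The isopropyl member shows 1.15 Å for N10-H3 and 2.10 Å for C7-O4 and 1.37 Å for O3-H3 at the transition state of the isopropyl member. The 2-pyridyl member shows 1.17 Å for N10-H3 and 2.06 Å for C7-O4 and 1.34 Å for O3-H3 at the transition state of the 2-pyridyl member. Side by side, the two members are about the same in the N10-H3 distance, the O3-H3 distance, the charge on N10, the charge on O4, the charge on O3 and the charge on H3, all at the transition state. How do these two bonds stand against each other within each member? At the transition state of the isopropyl member, O3-H3 and N10-H3 are about equally far along, and O3-H3 and N10-H3 are about equally far along at the transition state of the 2-pyridyl member.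

The remaining new bond is C7-O4, which joins the acid to C7. Here the calculation finds that C7-O4 at the transition state of the isopropyl member, 2.10 Å, is longer than that bond at the transition state of the 2-pyridyl member, 2.06 Å. Within the isopropyl member, N10-H3 is further along than C7-O4 at the transition state of the isopropyl member, and O3-H3 is further along than C7-O4 at the transition state of the isopropyl member. For the other member, at the transition state of the 2-pyridyl member, N10-H3 is further along than C7-O4, and at the transition state of the 2-pyridyl member, O3-H3 is further along than C7-O4.

C7 is the atom that receives O4, and for this atom the charge on C7 at the transition state of the isopropyl member, 0.40 e, is more negative than that at the transition state of the 2-pyridyl member, 0.43 e. Along the path, the transition state is central in both members.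

The step ends at `C/N=C(/NC(C)C)OC(C)=O` for the isopropyl member and at `C/N=C(/Nc1ccccn1)OC(C)=O` for the 2-pyridyl member. Between the two sides, the reaction energy in electronic energy between the separate, relaxed molecules of the two sides at ωB97M-V/def2-TZVP//B3LYP-D3(BJ)/def2-SVP in the gas phase for the isopropyl member, -17.9 kcal/mol, and that for the 2-pyridyl member, -17.2 kcal/mol, are about the same.

The level of the geometries has its own barriers: the barrier in electronic energy above the separated molecules at B3LYP-D3(BJ)/def2-SVP in the gas phase for the 2-pyridyl member, 2.3 kcal/mol, is higher than that for the isopropyl member, 0.4 kcal/mol.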